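Which of the two ring double bonds does the nitrile oxide `CC#[N+][O-]` add to in `COC(=O)C1=CC(=O)C=CC1=O`, and which way round does it go?

Begin with the labels, and keep your eye on the atoms at the two ends of the nitrile oxide. In `C[C:7]#[N+:10][O-:5]` the carbon C7 is bonded to the nitrogen N10, and N10 to the oxygen O5. C7 bears the methyl group. Those two ends, C7 and O5, are the atoms that gain new bonds.

Now the partner. Drawn as `COC(=O)[C:9]1=[CH:8]C(=O)C=CC1=O`, it is a six-membered ring with two ring carbonyl groups and two ring double bonds. In C8-C9, the ester group stands on C9 and a hydrogen on C8. The second double bond appears in `COC(=O)C1=CC(=O)[CH:3]=[CH:1]C1=O` with the labels C1 and C3, each carbon bearing a hydrogen. C1 is bonded to the ring carbonyl carbon next to the ester-bearing carbon, and C3 to the ring carbonyl carbon next to the other end of the first double bond.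

That gives four ways to join the partners. Path 2 is drawn as `C[C:7]#[N+:10][O-:5].COC(=O)[C:9]1=[CH:8]C(=O)C=CC1=O>>COC(=O)[C@:9]12C(=O)C=CC(=O)[C@H:8]1[C:7](C)=[N:10][O:5]2`: C7-C8 and O5-C9 form. Path 1 reverses the orientation on the same double bond: C7-C9 and O5-C8 form, giving `COC(=O)[C@:9]12C(=O)C=CC(=O)[C@H:8]1[O:5][N:10]=[C:7]2C`. On both of these, the ring bond between C8 and C9 drops to a single bond. Path 3 forms C7-C3 and O5-C1, giving `COC(=O)C1=CC(=O)[C@@H:3]2[C:7](C)=[N:10][O:5][C@@H:1]2C1=O`. Path 4 forms C7-C1 and O5-C3, giving `COC(=O)C1=CC(=O)[C@H:3]2[O:5][N:10]=[C:7](C)[C@H:1]2C1=O`. On these two, C1-C3 drops to a single bond. On all four paths, C7-N10 drops from a triple to a double bond. In each case the reacting atoms form a ring of five atoms at the transition state.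

So three questions are open. How far have the new bonds come at each transition state? How high is each barrier? Do the two new bonds move evenly?

Take the geometries in turn. By bond order is meant the Wiberg bond order in the IAO basis, at B3LYP-D3(BJ)/def2-SVP. On the route through C8 and O5-C9, the optimised structure has C7-C8 at 2.08 Å and O5-C9 at 2.30 Å at the transition state of path 2, and the two forming bonds have made 29% of their change in bond order on average. With the orientation reversed, the saddle point has C7-C9 at 2.20 Å and O5-C8 at 2.09 Å at the transition state of path 1, and the two forming bonds have made 33% of their change in bond order on average. On the second double bond, one structure shows C7-C3 at 2.15 Å and O5-C1 at 2.22 Å at the transition state of path 3, and the two forming bonds have made 31% of their change in bond order on average. The remaining structure shows C7-C1 at 2.14 Å and O5-C3 at 2.21 Å at the transition state of path 4, and the two forming bonds have made 32% of their change in bond order on average.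

Now the heights. Unless something else is named, an energy here is an electronic energy at ωB97M-V/def2-TZVP on geometries from B3LYP-D3(BJ)/def2-SVP in the gas phase, and a barrier is counted from the separated molecules. Path 2 has a 5.5 kcal/mol barrier in electronic energy above the separated molecules at ωB97M-V/def2-TZVP//B3LYP-D3(BJ)/def2-SVP in the gas phase on path 2. Path 1 has a 5.8 kcal/mol barrier in electronic energy above the separated molecules at ωB97M-V/def2-TZVP//B3LYP-D3(BJ)/def2-SVP in the gas phase on path 1. Path 3 has a 7.2 kcal/mol barrier in electronic energy above the separated molecules at ωB97M-V/def2-TZVP//B3LYP-D3(BJ)/def2-SVP in the gas phase on path 3. Path 4 has a 6.4 kcal/mol barrier in electronic energy above the separated molecules at ωB97M-V/def2-TZVP//B3LYP-D3(BJ)/def2-SVP in the gas phase on path 4.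

Set the two orientations on the ester-bearing double bond side by side: the barrier in electronic energy above the separated molecules at ωB97M-V/def2-TZVP//B3LYP-D3(BJ)/def2-SVP in the gas phase of path 1 and that of path 2 lie 0.3 kcal/mol apart, which counts as about the same. Path 2 and path 1 lie too close to name a winner. Across the four paths the calculation finds a range of 1.7 kcal/mol between the lowest and the highest value of the barrier in electronic energy above the separated molecules at ωB97M-V/def2-TZVP//B3LYP-D3(BJ)/def2-SVP in the gas phase in the series. Pairing path 2 with path 4, the barrier in electronic energy above the separated molecules at ωB97M-V/def2-TZVP//B3LYP-D3(BJ)/def2-SVP in the gas phase of path 4 and that of path 2 lie 0.9 kcal/mol apart, which counts as about the same. Pairing path 1 with path 4, the barrier in electronic energy above the separated molecules at ωB97M-V/def2-TZVP//B3LYP-D3(BJ)/def2-SVP in the gas phase on path 1, 5.8 kcal/mol, and that on path 4, 6.4 kcal/mol, are about the same. Path 3 stands beside path 2 like this: from path 2 to path 3 the barrier in electronic energy above the separated molecules at ωB97M-V/def2-TZVP//B3LYP-D3(BJ)/def2-SVP in the gas phase goes up by 1.7 kcal/mol, from 5.5 kcal/mol to 7.2 kcal/mol. Beside path 1, the barrier in electronic energy above the separated molecules at ωB97M-V/def2-TZVP//B3LYP-D3(BJ)/def2-SVP in the gas phase on path 3, 7.2 kcal/mol, is higher than that on path 1, 5.8 kcal/mol.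

What separates the transition states? Look at the balance between the two new bonds. In rising order of the synchronicity at the transition state: path 2, 0.74; path 3, 0.90, and path 4, 0.90, and path 1, 0.94, about the same. Within the two routes on the ester-bearing double bond, at the transition state of path 2, C7-C8 is further along than O5-C9. For the opposite orientation, at the transition state of path 1, O5-C8 and C7-C9 are about equally far along. As for the position along the path, the transition state is early in all four paths.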